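Which groups sit on the reacting atoms of `[CH:2]#[N+:1][O-:4].O=C1C=CC(=O)[CH:8]=[C:9]1Br>>O=C1C=CC(=O)[C@H:8]2[CH:2]=[N:1][O:4][C@@:9]12Br`? The ring of the second reactant has six atoms and two carbonyl groups. C9 carries the bromine and is bonded to one carbonyl carbon of that ring; C8 carries a hydrogen and is bonded to the other carbonyl carbon. In the first reactant, C2 carries a hydrogen and is bonded to N1, which bears a formal positive charge and is bonded to O4, which bears a formal negative charge.

What must change between the two sides? Two bonds form, C2-C8 and O4-C9. C8-C9 drops to a single bond, and C2-N1, drawn triple on the left, is drawn double on the right.

As drawn, from left to right, this step is a 1,3-dipolar cycloaddition of a nitrile oxide to an alkene.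

The saddle point of this step and the minima on both sides were optimised at B3LYP-D3(BJ)/def2-SVP, and at the saddle point the reacting atoms form a ring of five atoms. The other two levels are single points on those geometries. How high is the barrier at the level of the geometries? What do M06-2X/6-31G(d) and ωB97X-D/def2-TZVP give for it? How far does each of those values lie from the first?

Start with the level of the geometries. What follows is electronic energy at B3LYP-D3(BJ)/def2-SVP in the gas phase, with each barrier counted from the separated molecules, wherever nothing else is named. For this saddle point the calculation gives a barrier of 7.2 kcal/mol above the separated molecules, in electronic energy at B3LYP-D3(BJ)/def2-SVP in the gas phase.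

Now the single points. The first of them yields a barrier of 10.6 kcal/mol above the separated molecules, in electronic energy at M06-2X/6-31G(d)//B3LYP-D3(BJ)/def2-SVP in the gas phase. The second yields a barrier of 13.9 kcal/mol above the separated molecules, in electronic energy at ωB97X-D/def2-TZVP//B3LYP-D3(BJ)/def2-SVP in the gas phase.

What about the two ends of the path? The step as drawn carries a -34.2 kcal/mol reaction energy between the separate, relaxed molecules of the two sides, in electronic energy at B3LYP-D3(BJ)/def2-SVP in the gas phase. The first single point yields a -44.9 kcal/mol reaction energy between the separate, relaxed molecules of the two sides, in electronic energy at M06-2X/6-31G(d)//B3LYP-D3(BJ)/def2-SVP in the gas phase. The second yields a -36.7 kcal/mol reaction energy between the separate, relaxed molecules of the two sides, in electronic energy at ωB97X-D/def2-TZVP//B3LYP-D3(BJ)/def2-SVP in the gas phase.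

How far does each barrier lie from the one at the level of the geometries? From B3LYP-D3(BJ)/def2-SVP to M06-2X/6-31G(d)//B3LYP-D3(BJ)/def2-SVP the barrier, counted from the separated molecules, rises by 3.4 kcal/mol; both barriers are in electronic energy in the gas phase. For the second single point, from B3LYP-D3(BJ)/def2-SVP to ωB97X-D/def2-TZVP//B3LYP-D3(BJ)/def2-SVP the barrier, counted from the separated molecules, rises by 6.7 kcal/mol; both barriers are in electronic energy in the gas phase.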